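The bonds that change in `CC[CH:5]=[C:4]=O.CC(C)[CH:3]=[O:1]>>CC[C@H:5]1[C:4](=O)[O:1][C@@H:3]1C(C)C` go by four labels: C5-C3 and C4-O1 form, C5-C4 drops to a single bond, and C3-O1 drops to a single bond. As drawn, from left to right, this step is a [2+2] cycloaddition of a ketene with a carbonyl compound to a beta-lactone. The partner on the left is the ketene. C5 is joined to C4 by a double bond, and C4 is joined to an unlabelled oxygen by a second double bond. C5 bears one hydrogen and an ethyl group, whose methylene carbon stands directly on C5 and whose methyl end lies beyond it. C4 bears no hydrogen and no carbon group; its neighbours are C5 and the unlabelled oxygen alone. The partner on the right is an aldehyde. C3 and O1 are the two atoms of its carbonyl group, joined by a double bond. C3 bears one hydrogen and an isopropyl group, whose central carbon stands directly on C3 and carries two methyl groups. O1 has C3 as its sole neighbour. The new links join the partners at both ends: C5 of the ketene goes to C3 of the aldehyde, and C4 of the ketene goes to O1. The product `CC[C@H:5]1[C:4](=O)[O:1][C@@H:3]1C(C)C` holds a four-membered ring. Going round it, C5 is joined to C4, C4 to O1, O1 to C3, and C3 back to C5. The bond from C4 to the unlabelled oxygen is drawn double on both sides of the arrow, and in the product that oxygen and C4 make up the carbonyl group of the lactone. O1 now stands between C3 and C4 as the ring oxygen. The substituents stay on the atoms that bore them: the ethyl group and one hydrogen sit on C5, the isopropyl group and one hydrogen sit on C3. The ring carbons that bear these two groups are neighbours. C5 and C3 each carry four different groups in the product, and the drawn structure gives each a defined configuration. How far a bond has come means the share that it has made of its change in Wiberg bond order between the path's two ends; energies are electronic, at B3LYP-D3(BJ)/def2-SVP, in the gas phase, counted from the complex of the two partners. This step's barrier is 23.2 kcal/mol and its reaction energy -30.7 kcal/mol. The saddle point has C5-C3 at 2.40 Å (bond order 0.30) and C4-O1 at 1.72 Å (bond order 0.50). On the mean the two forming bonds have come 38% of their way at the saddle point; the 342 steps of its class computed alike show a median of 34%, eight of ten between 29% and 41%: this step lies inside that span. These steps split at their median reaction energy, -30.7 kcal/mol: the more downhill half has its saddle points at a median of 32%, the other half at 36%: in this class the two halves do not part clearly; this step is of the more downhill half. Beside two other classes computed alike, from the most downhill on, each with its median reaction energy and the median of how far the bonds have come at its saddle points: 120 steps of the kind a 1,3-dipolar cycloaddition of an azomethine imine to an alkene: -37.5 kcal/mol, 31%; this step's own class, 342 steps: -30.7 kcal/mol, 34%; 71 steps of the kind a 1,3-dipolar cycloaddition of nitrous oxide to an alkene: +0.9 kcal/mol, 42%. At the more reliable ωB97M-V/def2-TZVP the median reaction energy for the 1,3-dipolar cycloaddition of nitrous oxide to an alkene would be about -5 kcal/mol in place of +0.9 kcal/mol, so over half of the steps counted for it are downhill, not uphill.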